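`C[C:8]([CH3:7])=[CH:1][CH-:2][N+:3]#[C:5]c1cccc(C#N)c1`

Bonds to sort out in this step: H7-C7 and H7-C5, both at the one hydrogen, in `C[C:8]([CH3:7])=[CH:1][CH-:2][N+:3]#[C:5]c1cccc(C#N)c1>>C[C:8](=[CH2:7])/[CH:1]=[CH:2]\[N:3]=[CH:5]\c1cccc(C#N)c1`. As drawn, from left to right, this step is a [1,6] shift of hydrogen from a methyl group, cis to the dipole on the far carbon of the vinyl group, to the nitrile carbon of a C-vinyl nitrile ylide, giving a 2-azatriene. H7-C5 is the new bond on the product side, and H7-C7 is the bond that is gone. On the reactant side stands a single molecule, drawn with a plus charge on N3 and a minus charge on C2. N3 is triply bonded to C5, and C5 carries a benzene ring with a cyano group meta to C5. C8 carries two methyl groups; C7 is the carbon of one of them, and H7 is one of its three hydrogens. On the product side stands a single neutral molecule, with no formal charges left on N3 or C2. The chain C7, C8, C1, C2, N3, C5 counts six atoms, and H7 is bonded to one end of it on the left and to the other end on the right. C7 becomes a methylene end. C7-C8 rises to a double bond, C8-C1 drops to a single bond, and C1-C2 rises to a double bond. The carbon-nitrogen triple bond of the reactant is drawn as a double bond in the product, with H7 and the ring on C5. The product is drawn with C8 and N3 cis across the C1-C2 double bond, and with C2 and the ring trans across the carbon-nitrogen double bond. In this class one molecule becomes another; the level is B3LYP-D3(BJ)/def2-SVP in the gas phase, for geometries and harmonic frequencies too; the two reaction energies told here are taken between the reactant and the product, each at its lowest located minimum, as the product side's energy less the reactant side's; ideal gases, 1 atm for each species, 298.15 K: so the free energies are defined; the entropy term is the step's change of entropy times minus the temperature, and entropy that is lost gives that term a plus sign. This step's reaction energy is -25.0 kcal/mol in electronic energy and -22.3 kcal/mol in free energy: a correction of +2.7 kcal/mol. The entropy term alone comes to +2.0 kcal/mol: as many molecules leave as entered, and what changes is mostly vibration; beside the entropy term stands +0.7 kcal/mol of zero-point energy and thermal enthalpy. Taking every class together, over 17,607 computed steps in which one molecule becomes another, none larger than 26 non-hydrogen atoms, the middle one of the corrections is +0.1 kcal/mol; four in five stay between -1.6 kcal/mol and +3.1 kcal/mol; for any such step of a class not counted here the rule by the count of molecules lets the electronic reaction energy stand as the estimate; margin 3.0 kcal/mol. +2.2 kcal/mol is the median correction of 166 counted steps of this one class; four in five of them lie from +1.3 kcal/mol to +3.2 kcal/mol; the step told here stands inside that range. Knowing the class sharpens the estimate: add 2.2 kcal/mol to the electronic reaction energy of a further step to reach the one in free energy, margin 1.0 kcal/mol (how far that range reaches from its median: at least four in five of the counted steps stay within that margin); a margin here is on the correction alone, not on the reaction energy's own accuracy. Here the rule by the count of molecules leaves -25.0 kcal/mol as it stands, and the calculation gives -22.3 kcal/mol: a gap of 2.7 kcal/mol, inside that rule's margin of 3.0 kcal/mol. By the class's rule the estimate is -25.0 kcal/mol plus 2.2 kcal/mol, or -22.8 kcal/mol: a gap of 0.5 kcal/mol to the computed -22.3 kcal/mol, inside that rule's margin of 1.0 kcal/mol; of the two the class's rule lands nearer.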